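`C[S@:9]([CH2:1][CH3:8])=[O:3]`

One bond has to be made, H8-O3, and two have to be broken, H8-C8 and C1-S9, in the step drawn as `C[S@:9]([CH2:1][CH3:8])=[O:3]>>[CH2:8]=[CH2:1].C[S:9][OH:3]`. The step drawn here, read from left to right, is a sulfoxide syn elimination.

I read this the way I read any scheme at the bench, starting with what goes into the flask. The left side is one molecule, ethyl methyl sulfoxide, and nothing else is drawn beside it: no acid, no base, no other reagent. Neither side carries a formal charge as drawn. Sulfur S9 holds three groups. One is a methyl group, which carries no label and stays on sulfur from left to right. Another is O3, drawn with a double line to sulfur. The third is the ethyl group, attached through C1. That ethyl group is a plain two-carbon chain: C1 is the methylene carbon on S9, and C8 is the methyl end, with H8 and two further hydrogens. The reacting atoms therefore run in a chain through the reactant: O3 on S9, S9 on C1, C1 on C8, C8 on H8. S9 is also drawn as a stereocentre, and that mark is absent from the right side.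

One molecule goes in and two come out. C8-C1 rises to a double bond, and the new molecule is ethene, with two hydrogens on each carbon. The other product is methanesulfenic acid, where S9 bears its methyl group and a single bond to O3, and O3 now bears the former H8.

On geometries from B3LYP-D3(BJ)/def2-SVP throughout: electronic energies in the gas phase, with barriers from the reactant at its lowest located minimum. The barrier of this step: 24.2 kcal/mol at B3LYP/def2-SVP; 24.4 kcal/mol at B3LYP-D3(BJ)/def2-SVP; the move, +0.2 kcal/mol. Eight of ten of the 35 steps of its class computed alike show a move between -0.3 kcal/mol and +1.2 kcal/mol, with a median of +0.7 kcal/mol: this step lies inside that span. What to allow for on a next step of this class computed alike: 1.0 kcal/mol around the barrier at B3LYP/def2-SVP with the class's median added, as in eight of ten or more of these steps. For this step the sum is 24.9 kcal/mol and the barrier at B3LYP-D3(BJ)/def2-SVP 24.4 kcal/mol: 0.5 kcal/mol apart, within the allowance; without the median added the miss is 0.2 kcal/mol; this step is itself among the 35 steps counted. Oxidised sulfur needs a larger basis than def2-SVP. With the geometries unchanged, a better level, ωB97M-V/def2-TZVP, gives this step a barrier of 36.4 kcal/mol.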